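In the reactant `C[C@@:5](C1OCCO1)([CH2:7][CH:4]=[CH2:2])[CH:1]=[CH2:9]`, C5 is a quaternary carbon. It carries a methyl group, a five-membered cyclic acetal ring, a vinyl arm made of C1 and C9, and an allyl arm that runs through C7 and C4 to the terminal carbon C2. The two alkene ends, C2 and C9, each bear only hydrogen atoms. In the product `C/[C:5](C1OCCO1)=[CH:1]/[CH2:9][CH2:2][CH:4]=[CH2:7]`, C5 is an alkene carbon that keeps its methyl group and its acetal ring. To get there, C2-C9 forms and C7-C5 breaks. C5-C1 rises to a double bond and C4-C7 rises to a double bond. C1-C9 drops to a single bond and C2-C4 drops to a single bond. The six reacting atoms form a ring at the transition state, and its shape is a chair.

The forecaster reasoned that a fully substituted C5 should weaken its bond to C7. It reasoned that C5 would become a well-substituted trigonal centre as this bond opens, while the unsubstituted ends C2 and C9 would get no comparable help. From this the forecaster expected the breaking of C7-C5 to run ahead of the closing of C2-C9. The forecaster thought the whole change would still pass in one stage through one transition state. It expected that transition state to be central, because a trisubstituted alkene would replace a monosubstituted one and should keep the saddle point from falling late. For the barrier, the forecaster assumed the value of an unsubstituted rearrangement of this kind and expected the substituents on C5 to bring it down somewhat.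

Two conventions come before the numbers: what follows is electronic energy at B3LYP-D3(BJ)/def2-SVP in the gas phase wherever nothing else is named, with each barrier counted from the minimum at the reactant end of the path, and bond orders are Wiberg bond orders in the IAO basis. The place to look near the reactant end is the gap between the two terminal carbons and the bond at the quaternary carbon: at 2% of the stretch of the path in which the bonds change the electronic energy at B3LYP-D3(BJ)/def2-SVP in the gas phase is 10.5 kcal/mol above the minimum at the reactant end of the path, with C2-C9 at 2.62 Å (bond order 0.05), C7-C5 at 1.62 Å (0.90). How is the ring of reacting atoms arranged beyond the top of the profile? On the product side the same two contacts are the ones to inspect, and at 77% of that stretch the energy is 21.9 kcal/mol, with C2-C9 at 1.82 Å (bond order 0.79), C7-C5 at 2.33 Å (0.16). Between these two points lies the summit, and the transition state lies at 52% of the stretch of the path in which the bonds change. On its position, the blind forecast that the transition state would be central holds: judged by how far the bond changes have come, the transition state is central. Whether the two sigma bonds change in turn can be asked of each bond separately. For the new bond, C2-C9 reaches half of its change at 55% of the stretch of the path in which the bonds change. For the old one, C7-C5 reaches half of its change at 49% of that stretch. As to the sequence: the blind forecast that C7-C5 would change before C2-C9 along the path has the numbers leaning in its favour: they put C7-C5 ahead, though not by enough on every measure for a firm call. The forecast that the path would run in one stage holds: along the path the bonds change in one stage. What remains is the height of the summit. The path's own geometry level yields a 30.6 kcal/mol barrier in electronic energy above the minimum at the reactant end of the path at B3LYP-D3(BJ)/def2-SVP in the gas phase. A single-point energy on the same geometries comes to a 36.9 kcal/mol barrier in electronic energy above the minimum at the reactant end of the path at ωB97M-V/def2-TZVP//B3LYP-D3(BJ)/def2-SVP in the gas phase. Regarding the height, the blind forecast of 29.0 kcal/mol for the barrier in electronic energy above the minimum at the reactant end of the path at B3LYP-D3(BJ)/def2-SVP in the gas phase came out 1.6 kcal/mol too low, which counts as a hit.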